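We start at the board with the reaction as drawn: `C[CH:3]=[C:2]=O.O=[N+]([O-])c1cccc([CH:5]=[O:6])c1>>C[C@H:3]1[C:2](=O)[O:6][C@H:5]1c1cccc([N+](=O)[O-])c1`. Take the left-hand partner first. C3 carries a methyl group and one hydrogen, and it is double-bonded to C2. C2 holds no hydrogen; its second double bond goes to the terminal oxygen. In the other partner C5 is the aldehyde carbon, with one hydrogen, a double bond to O6 and a benzene ring on its third side. The nitro group stands meta to C5 on that ring, with a formal positive charge on its nitrogen and a formal negative charge on one of its oxygens.

The step drawn here, read from left to right, is a [2+2] cycloaddition of a ketene with a carbonyl compound to a beta-lactone.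

Two bonds form, C3-C5 and C2-O6. C3-C2 drops to a single bond, and C5-O6 drops to a single bond. The drawn product is `C[C@H:3]1[C:2](=O)[O:6][C@H:5]1c1cccc([N+](=O)[O-])c1`, with a four-membered ring. In it C3 keeps its methyl group and stands next to C2, and C2 keeps its terminal oxygen as a carbonyl oxygen. C5 keeps the nitro-substituted benzene ring and stands next to O6 on one side and C3 on the other. The drawing gives C3 and C5 each a defined configuration.

Now the terms we work in: the level is B3LYP-D3(BJ)/def2-SVP in the gas phase and the energies are given in electronic energy, unless something else is named; a barrier is counted from the complex of the two partners. The bond orders are of Wiberg's kind, in the IAO basis.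

Our eyes go to C3-C5 and C2-O6, the two bonds that form. At 25% of the stretch of the path in which the bonds change the electronic energy at B3LYP-D3(BJ)/def2-SVP in the gas phase is 24.4 kcal/mol above the complex of the two partners, with C3-C5 at 2.48 Å (bond order 0.19), C2-O6 at 1.80 Å (0.39).

Where does the transition state lie? The transition state comes at 29% of the stretch of the path in which the bonds change. Judged by how far the bond changes have come, the transition state is early.

How high is it? In the calculation the step carries a barrier of 24.9 kcal/mol in electronic energy above the complex of the two partners at B3LYP-D3(BJ)/def2-SVP in the gas phase. Beside it stands a barrier of 28.5 kcal/mol in electronic energy above the complex of the two partners at ωB97M-V/def2-TZVP//B3LYP-D3(BJ)/def2-SVP in the gas phase.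

The path has a single stage.

Where do C3-C5 and C2-O6 stand at the close of the stretch in which the bonds change? At 100% of the stretch of the path in which the bonds change the electronic energy at B3LYP-D3(BJ)/def2-SVP in the gas phase is 6.3 kcal/mol below the complex of the two partners, with C3-C5 at 1.62 Å (bond order 0.91), C2-O6 at 1.39 Å (0.98). The point at 100% of that stretch is not the path's end: its energy stands 17.8 kcal/mol above the minimum at the product end of the path. The calculation gives a -24.1 kcal/mol reaction energy in electronic energy between the minima at the two ends of the path at B3LYP-D3(BJ)/def2-SVP in the gas phase.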